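In `C=C/[CH:4]=[N+:3](/C)[CH2-:9].CC[C:2]#[CH:6]>>C=C[C@H:4]1[N:3](C)[CH2:9][C:2](CC)=[CH:6]1` two bonds have to be made, C4-C6 and C9-C2, and they close a ring of five atoms. Nothing is drawn as broken outright, yet C4-N3 drops to a single bond, and C6-C2, drawn triple on the left, stands double in the product. That is the ethyl member. In the second reaction its partner `[CH:6]#[C:2]CC` gives way to `[CH:6]#[C:2]COC`, the methoxymethyl member, and the rest of the system stays as drawn. The varied group stands directly on C2, an atom that gains a bond through C9-C2. C6, the neighbour of C2, is where C4-C6 forms.

What has to be known? Whether the swap touches the barrier, and in which direction. Then how each new bond responds at the transition state.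

The energy comes first, and its terms need fixing: unless something else is named, an energy here is an electronic energy at ωB97M-V/def2-TZVP on geometries from B3LYP-D3(BJ)/def2-SVP in the gas phase, and a barrier is counted from the separated molecules. In the calculation, from the methoxymethyl member to the ethyl member the barrier in electronic energy above the separated molecules at ωB97M-V/def2-TZVP//B3LYP-D3(BJ)/def2-SVP in the gas phase goes up by 3.0 kcal/mol, from -0.2 kcal/mol to 2.8 kcal/mol.

A number for the barrier leaves the geometry open. The bond to check next is the one at the changed atom, C9-C2. Here C9-C2 at the transition state of the ethyl member, 2.35 Å, is shorter than that bond at the transition state of the methoxymethyl member, 2.39 Å. And how do the two new bonds compare within each member? For the ethyl member, C4-C6 at the transition state of the ethyl member, 2.51 Å, is longer than C9-C2, 2.35 Å. For the methoxymethyl member, C9-C2 at the transition state of the methoxymethyl member, 2.39 Å, is shorter than C4-C6, 2.49 Å.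

Length is one measure; how far each bond has come is another. Here the bond orders are of Wiberg's kind, in the IAO basis, at B3LYP-D3(BJ)/def2-SVP. On that measure and on the remaining distance, the two members are about the same in the C4-C6 distance, the share of its change in bond order that C4-C6 has made and the share of its change in bond order that C9-C2 has made, all at the transition state. The methoxymethyl member has a statement of its own: C9-C2 and C4-C6 are about equally far along at the transition state of the methoxymethyl member. And where on the path does the saddle point lie? The optimised structures place it plainly: the transition state is early in both members.

Where does the step end? As computed, the reaction energy in electronic energy between the separate, relaxed molecules of the two sides at ωB97M-V/def2-TZVP//B3LYP-D3(BJ)/def2-SVP in the gas phase for the ethyl member, -81.7 kcal/mol, is higher than that for the methoxymethyl member, -83.3 kcal/mol.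

One check remains, the barrier at the level of the geometries: the barrier in electronic energy above the separated molecules at B3LYP-D3(BJ)/def2-SVP in the gas phase for the ethyl member, 0.9 kcal/mol, is higher than that for the methoxymethyl member, -1.9 kcal/mol.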